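`C/[N:1]=[N+:3](\C)[N-:6]C.O=[N+]([O-])[CH:8]=[CH2:9]`

The question: on one set of structures, how far does the barrier of this step differ from level to level?

The ring in which the bonds change is made of the five reacting atoms N1, N3, N6, C8 and C9 at the saddle point of `C/[N:1]=[N+:3](\C)[N-:6]C.O=[N+]([O-])[CH:8]=[CH2:9]>>C[N:1]1[N:3](C)[N:6](C)[C@@H:8]([N+](=O)[O-])[CH2:9]1`. As drawn, from left to right, this step is a 1,3-dipolar cycloaddition of an azimine to an alkene. In the drawn reactants N1 is joined by a double bond to N3, which carries a formal positive charge, and N6 carries the formal negative charge; each of the three nitrogens bears a methyl group. C8 bears the nitro group and is doubly bonded to C9, the methylene end. Two bonds form in the same step: N1-C9 and N6-C8. N1-N3 drops to a single bond, and so does C9-C8. The product is a saturated ring of five atoms, with three nitrogens in a row, then C8 with its nitro group, then C9. The transition state is endo, with the nitro group as the reference.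

The saddle point and the minima on both sides were optimised at B3LYP-D3(BJ)/def2-SVP, and each other level is a single point on those geometries. What does going from that level to each of the others do to the barrier? How high is the barrier at each level? What reaction energy does each level assign?

Here the level is B3LYP-D3(BJ)/def2-SVP in the gas phase, energies are told in electronic energy and a barrier is measured from the separated molecules, save where something else is named. Two of the other levels share a basis set, and they come first. For the first of them, set against B3LYP-D3(BJ)/def2-SVP, M06-2X/6-311+G(d,p)//B3LYP-D3(BJ)/def2-SVP raises the barrier, counted from the separated molecules, by 1.8 kcal/mol; both barriers are in electronic energy in the gas phase. For the second, set against B3LYP-D3(BJ)/def2-SVP, ωB97X-D/6-311+G(d,p)//B3LYP-D3(BJ)/def2-SVP raises the barrier, counted from the separated molecules, by 5.1 kcal/mol; both barriers are in electronic energy in the gas phase. The remaining level has a basis set of its own, and here set against B3LYP-D3(BJ)/def2-SVP, ωB97M-V/def2-TZVP//B3LYP-D3(BJ)/def2-SVP raises the barrier, counted from the separated molecules, by 6.3 kcal/mol; both barriers are in electronic energy in the gas phase.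

Now the barriers themselves, in the same order, starting from the level of the geometry. The calculation assigns the step a barrier of 2.4 kcal/mol above the separated molecules, in electronic energy at B3LYP-D3(BJ)/def2-SVP in the gas phase. The first of the other levels brings a barrier of 4.2 kcal/mol above the separated molecules, in electronic energy at M06-2X/6-311+G(d,p)//B3LYP-D3(BJ)/def2-SVP in the gas phase. The second brings a barrier of 7.5 kcal/mol above the separated molecules, in electronic energy at ωB97X-D/6-311+G(d,p)//B3LYP-D3(BJ)/def2-SVP in the gas phase. The remaining one brings a barrier of 8.7 kcal/mol above the separated molecules, in electronic energy at ωB97M-V/def2-TZVP//B3LYP-D3(BJ)/def2-SVP in the gas phase.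

The other end of the path remains, in the same order of levels. The step has a -36.9 kcal/mol reaction energy between the separate, relaxed molecules of the two sides, in electronic energy at B3LYP-D3(BJ)/def2-SVP in the gas phase. Next comes a -41.2 kcal/mol reaction energy between the separate, relaxed molecules of the two sides, in electronic energy at M06-2X/6-311+G(d,p)//B3LYP-D3(BJ)/def2-SVP in the gas phase. After it stands a -39.5 kcal/mol reaction energy between the separate, relaxed molecules of the two sides, in electronic energy at ωB97X-D/6-311+G(d,p)//B3LYP-D3(BJ)/def2-SVP in the gas phase. The series closes with a -39.2 kcal/mol reaction energy between the separate, relaxed molecules of the two sides, in electronic energy at ωB97M-V/def2-TZVP//B3LYP-D3(BJ)/def2-SVP in the gas phase.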